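`N#Cc1cccc([N:5]=[N+:6]=[N-:2])c1.COC[C:7]#[CH:8]`

Study notes, azide plus alkyne. Two bonds have to be made, N5-C7 and N2-C8, and no bond drawn on the left has to break outright. The reaction as drawn:

`N#Cc1cccc([N:5]=[N+:6]=[N-:2])c1.COC[C:7]#[CH:8]>>COC[c:7]1[n:5](-c2cccc(C#N)c2)[n:6][n:2][cH:8]1`

The step drawn here, read from left to right, is a 1,3-dipolar cycloaddition of an azide to an alkyne.

Reading the left side: the azide is a chain of three nitrogens, N5, N6 and N2. N5 carries the benzene ring, N6 in the middle has the formal plus charge, and N2 at the end has the formal minus charge. That benzene ring also carries a cyano group, meta to N5. The alkyne is a terminal one: C8 bears the hydrogen, and C7 bears the methoxymethyl group. C7-C8 is drawn as a triple bond.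

Reading the right side: N5 is bonded to C7, N2 is bonded to C8, and N6 stays between N5 and N2. So the nitrogen chain and the two alkyne carbons close into a ring. The product has a five-membered ring of three nitrogens and two carbons. The hydrogen on C8 stays on C8. The benzene ring and the methoxymethyl group stand on neighbouring ring atoms, N5 and C7. The cyano group and the ether oxygen are drawn alike on both sides.

Now the conventions for the numbers. Unless something else is named, barriers are counted from the complex of the two partners and given in electronic energy, in the gas phase, at B3LYP-D3(BJ)/def2-SVP. The bond orders are of Wiberg's kind, in the IAO basis. The path has a single stage.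

The pairs to watch along the path are N5 with C7 and N2 with C8. 2% of the way along the stretch of the path in which the bonds change, the electronic energy at B3LYP-D3(BJ)/def2-SVP in the gas phase lies 10.8 kcal/mol above the complex of the two partners; N5-C7 measures 2.52 Å (bond order 0.07), N2-C8 measures 2.46 Å (0.08).

Where does the transition state lie? The transition state is reached at 30% of the stretch of the path in which the bonds change.

How high is it? The calculation gives a 17.4 kcal/mol barrier at B3LYP-D3(BJ)/def2-SVP in the gas phase, in electronic energy, above the complex of the two partners. Beside it stands a 23.0 kcal/mol barrier at ωB97M-V/def2-TZVP//B3LYP-D3(BJ)/def2-SVP in the gas phase, in electronic energy, above the complex of the two partners.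

And how far have the two forming bonds come there? At the transition state the two forming bonds stand, on average, at 23% of their change in bond order; under 40% counts as early and over 60% as late, so it is early; the per cent of the stretch measures something else, the place on the way.

Now N5-C7 and N2-C8 again, beyond the transition state. 51% of the way along the stretch of the path in which the bonds change, the electronic energy at B3LYP-D3(BJ)/def2-SVP in the gas phase lies 8.7 kcal/mol above the complex of the two partners; N5-C7 measures 2.09 Å (bond order 0.50), N2-C8 measures 1.77 Å (0.73). The path goes on beyond the point at 51% of that stretch: the energy there is still 74.8 kcal/mol above the minimum at the product end of the path. Across the whole step the computed figure is a -66.1 kcal/mol reaction energy at B3LYP-D3(BJ)/def2-SVP in the gas phase, in electronic energy, between the minima at the two ends of the path.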